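I start at the pyridine end of `c1ccc[c:4](-[c:7]2cs/[c:5]([n:3]2-[c:8]2[c:1](OC)ccc[cH:6]2)=N\C(c2ccccn2)=N\[H])c1`, case A. The pyridine ring bonds to a carbon that carries an imine nitrogen. That carbon also bonds to a second nitrogen, and this one leads to C5. C5 sits in a thiazole ring with sulfur, N3 and C7. C7 carries a phenyl ring through C4. N3 bonds to C8 of a methoxyphenyl ring. I stop at that bond, N3-C8.

Next comes `[c:15]1([c:11]([cH:13]ccc1)-[c:9]1[n:16](c([nH][n:12]1)=S)-[c:14]1cc(Cl)c(cc1)Cl)[O:10]C`, case B. I begin at its dichlorophenyl ring. Through C14 that ring bonds to N16. N16 belongs to a triazole ring that also holds a thione carbon, N12 and C9. C9 bonds to C11 of a methoxyphenyl ring, and O10 hangs from C15. I stop at C11-C9.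

The geometries and energies stem from OrbMol v2 (a neural network potential).

I compare the drawings. Each moving bond links a methoxyphenyl ring to a ring containing nitrogen.

In each the step is the passage of two joined aromatic rings through a common plane.

In case A the bond leaves the heterocycle at nitrogen, and in case B at carbon.

I turn case A first. Around N3-C8 of case A, C5 bears a nitrogen substituent, C7 bears an aryl ring, C6 bears a hydrogen and C1 bears a methoxy group. At the saddle point C7 of case A faces C6 and C5 faces C1. Where C7 of case A passes C6, C4···H6 closes to 2.21 Å at the transition state. Before the turn the angle between the two ring planes of case A is about 65°, at the transition state 15°, after the turn about 75°.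

Now I turn case B. Of the four atoms beside the axis of case B, N16 bears an aryl ring, N12 is bare, C15 bears a methoxy group and C13 bears a hydrogen. In the flat form of case B C15 lines up with N12, and C13 with N16. Where C15 of case B passes N12, O10···N12 closes to 2.59 Å at the transition state. The angle between the two ring planes of case B goes from about 90° before the turn to 0° in the transition structure and to about 85° after the turn. The group joined through N16-C14 of case B turns as well.

I move on to the energies.

Gas-phase electronic energy is meant, counted from the starting minimum.

The calculation finds a climb of 28.5 kcal/mol to the saddle point for case A and a barrier of 6.9 kcal/mol for case B.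

A single starting conformer stands behind each barrier.

The end of case A lies at 0.4 kcal/mol against the start, which counts as level. The end minus the start of case B is 0.7 kcal/mol, too little to call one the lower.

Case B passes over a barrier 21.6 kcal/mol lower than that of case A.

I set the two drawings side by side once again.

These are different molecules, so a gap in barrier need not come from the axis alone.

I go back to the paths.

Each molecule has a single computed transition state here, and others may exist.

Last, I note where the energies come from.

The potential approximates ωB97M-V/def2-TZVPD.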